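`C[C@@H:6]1[CH:7]=[C:1](C2CCCC2)[O:9]1`

Notes to self on this one step, so I can pick it up cold later. Start from the drawing. The reactant has a four-membered ring with one oxygen and one carbon-carbon double bond in it. Reading round the ring: C6 carries a methyl group and one hydrogen, and it is drawn as a stereocentre. C7 carries one hydrogen and sits between C6 and C1. C1 carries the cyclopentyl group and has no hydrogen. O9 is bonded to both C1 and C6. So the oxygen bridges the carbon with the cyclopentyl group and the carbon with the methyl group, and the ring double bond is the one between C1 and C7.

The step as drawn: `C[C@@H:6]1[CH:7]=[C:1](C2CCCC2)[O:9]1>>C/[CH:6]=[CH:7]/[C:1](C1CCCC1)=[O:9]`

As drawn, from left to right, this step is a four-electron ring opening of a 2H-oxete.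

Now compare the two sides atom by atom. On the right, the oxygen is bonded to C1 alone, and C1 still holds the cyclopentyl group, so that end is a ketone. C6 and C7 now share a double bond, drawn trans, and C6 still holds its methyl group. The stereocentre of the left side is gone. Bond by bond: O9-C6 breaks, and with it the ring is lost. O9-C1 rises to a double bond. C7-C6 rises to a double bond. C1-C7 drops to a single bond. The methyl and cyclopentyl groups keep their own bonds as drawn.

What is open, then? How high is the climb from the ring to the chain? Where on the path does the transition state lie? At what point is O9-C6 midway through its change? And does the path run in a single stretch or in stages?

Conventions for everything below: unless something else is named, an energy here is an electronic energy at B3LYP-D3(BJ)/def2-SVP in the gas phase, and a barrier is counted from the minimum at the reactant end of the path. Also, by bond order is meant the Wiberg bond order in the IAO basis.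

Begin with the bond that is lost, O9-C6, and the energy beside it, on the way up from the ring. At 24% of the stretch of the path in which the bonds change the electronic energy at B3LYP-D3(BJ)/def2-SVP in the gas phase is 18.6 kcal/mol above the minimum at the reactant end of the path, with O9-C6 at 1.78 Å (bond order 0.76).

Now the top of the climb. The transition state comes at 52% of the stretch of the path in which the bonds change, and judged by how far the bond changes have come, the transition state is central. The climb comes out as a 23.8 kcal/mol barrier in electronic energy above the minimum at the reactant end of the path at B3LYP-D3(BJ)/def2-SVP in the gas phase, and right beside it stands a 26.5 kcal/mol barrier in electronic energy above the minimum at the reactant end of the path at ωB97M-V/def2-TZVP//B3LYP-D3(BJ)/def2-SVP in the gas phase.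

Back to the breaking bond, and where its change sits on the stretch. O9-C6 reaches half of its change at 55% of the stretch of the path in which the bonds change.

And the shape of the whole path? The path runs in one stage.

One more place to look at on this stretch, with the same bond in view. At 95% of the stretch of the path in which the bonds change the electronic energy at B3LYP-D3(BJ)/def2-SVP in the gas phase is 12.2 kcal/mol above the minimum at the reactant end of the path, with O9-C6 at 2.25 Å (bond order 0.13). The point at 95% of that stretch is not the path's end: its energy stands 37.6 kcal/mol above the minimum at the product end of the path. The step has a reaction energy in electronic energy between the minima at the two ends of the path at B3LYP-D3(BJ)/def2-SVP in the gas phase that comes to -25.4 kcal/mol.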